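What could the forecaster see? The drawn structures, the list of bonds that change, the method and the medium. What not? Any computed number. I start from the same place.

I read the structures. Partner A is `[CH:2]#[N+:8][CH2-:1]`, which bears C1, C2 and N8, and partner B is `[CH2:7]=[C:9](C)C(C)=O`, which bears C7 and C9. In the first molecule N8 sits between the two carbon ends. In the second, C9 carries a methyl group and an acetyl group, and C7 is a plain methylene end. The product is `CC(=O)[C@:9]1(C)[CH:2]=[N:8][CH2:1][CH2:7]1`. Its ring has five atoms. C2-C9 forms. C1-C7 forms. That closes the ring, and C9 ends up with four carbon neighbours.

Now the forecast, before I look at anything else. The forecaster reasoned that the dipole would push electron density into the alkene. It reasoned that the acetyl group would draw density mainly from C7. So it expected C1 to reach for C7 with the stronger pull, and it expected that distance to be the shorter one at the saddle point. The forecaster thought that C2 would be the weaker nucleophilic end, probably mistakenly, since in a simple nitrile ylide that carbon is usually the more nucleophilic one. It also thought that C9 would be harder to approach with its two substituents. It therefore expected the C2-C9 distance to stay long. On the barrier, the forecaster argued that the dipole should be reactive toward such an alkene. It reasoned that the cost above the encounter complex would come from lost freedom of motion and from bending the dipole. It expected a low barrier. The forecaster pictured both partners as only slightly distorted, and it concluded that the transition state would lie early.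

Good. That is committed. Now the calculation, one item at a time.

Geometry comes before energy. I ask how long C2-C9 is at the saddle point. The optimised structure, with the acetyl carbonyl group s-trans to the reacting double bond, has C2-C9 measuring 2.50 Å at the transition state. On this distance, the forecast of 2.75 Å for C2-C9 was 0.25 Å too long. Then the other contact. I find C1-C7 measuring 2.39 Å. The forecast of 2.25 Å for C1-C7 was 0.14 Å too short, which counts as a hit. Set side by side, C1-C7 at the transition state, 2.39 Å, is shorter than C2-C9, 2.50 Å.

How does the saddle point move? It has a single imaginary frequency of 363i cm-1. Within that mode, C1-C7 makes up 66% of the stretching of the two forming bonds in the imaginary mode.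

Next question: what do the bond orders say? A convention is needed here: charges are IAO charges and bond orders are Wiberg bond orders in the IAO basis, at B3LYP-D3(BJ)/def2-SVP. With that fixed, C2-C9 has covered 18% of the way to its product bond order at the transition state, and C1-C7 has covered 28% of the way to its product bond order. As a mean, the two forming bonds have made 23% of their change in bond order on average. The alkene bond keeps a bond order of 1.61 for C9-C7. As to where the saddle point lies on the path, the blind forecast that the transition state would be early holds: this is an early transition state.

What about electron flow between the two molecules? In the frontier orbitals, the gap from the HOMO of partner A to the LUMO of partner B at B3LYP-D3(BJ)/def2-SVP, 4.2 eV, is smaller than the gap from the HOMO of partner B to the LUMO of partner A at B3LYP-D3(BJ)/def2-SVP, 6.4 eV. In the charges, partner A has given up 0.14 e of charge at the transition state.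

Now the energies. I fix the convention before I take any value: energies are given in free energy (low modes after Grimme, 1 M) at PBE0-D3(BJ)/def2-TZVP//B3LYP-D3(BJ)/def2-SVP in the gas phase, unless something else is named, and a barrier is counted from the complex of the two partners. I look at what bending and stretching cost each molecule. Here the electronic distortion energy of partner B at B3LYP-D3(BJ)/def2-SVP in the gas phase, 3.9 kcal/mol, is smaller than that of partner A, 11.0 kcal/mol. Against that cost stands an electronic interaction energy of -13.8 kcal/mol between the two distorted partners at the transition state at B3LYP-D3(BJ)/def2-SVP in the gas phase. The bookkeeping is this: the 11.0 kcal/mol of electronic energy to distort partner A, the 3.9 kcal/mol of electronic energy to distort partner B and the electronic interaction energy of -13.8 kcal/mol between them add up to the barrier of 1.1 kcal/mol in electronic energy above the separated molecules at B3LYP-D3(BJ)/def2-SVP in the gas phase.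

What lies at the far end of the path? The ring closure comes with a reaction energy of -61.3 kcal/mol in free energy (low modes after Grimme, 1 M) between the minima at the two ends of the path at PBE0-D3(BJ)/def2-TZVP//B3LYP-D3(BJ)/def2-SVP in the gas phase.

One quantity is left, the climb itself. From the complex to the saddle point I get a barrier of 7.4 kcal/mol in free energy (low modes after Grimme, 1 M) above the complex of the two partners at PBE0-D3(BJ)/def2-TZVP//B3LYP-D3(BJ)/def2-SVP in the gas phase. For that height, the blind forecast of 12.0 kcal/mol for the barrier in free energy (low modes after Grimme, 1 M) above the complex of the two partners at PBE0-D3(BJ)/def2-TZVP//B3LYP-D3(BJ)/def2-SVP in the gas phase was 4.6 kcal/mol too high.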